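`CO[B:5](OC)[CH2:8]/[CH:6]=[CH:9]/c1ccc(Br)cc1`

The bond to be made is B5-C9 and the bond to be broken is B5-C8, in the reaction as drawn: `CO[B:5](OC)[CH2:8]/[CH:6]=[CH:9]/c1ccc(Br)cc1>>CO[B:5](OC)[C@H:9](c1ccc(Br)cc1)[CH:6]=[CH2:8]`. The step drawn here, read from left to right, is a 1,3-borotropic shift of an allylboron compound. The reactant is built on a chain of three carbon atoms, C8, C6 and C9. At one end of that chain stands C8, a methylene carbon with two hydrogens, bonded to the boron atom B5 and to C6. C6 carries one hydrogen and is joined by a double bond to C9, which carries one hydrogen and a benzene ring. That double bond is drawn trans. The ring bears a bromine atom para to C9. The boron atom B5 has three neighbours: C8 and the oxygen atoms of two methoxy groups. The two methoxy groups, the ring and its bromine stand outside the bonds that change, and reactant and product are isomers. Four changes connect the two structures, all in the same step as drawn: B5-C8 breaks, B5-C9 forms, C8-C6 rises to a double bond, and C6-C9 drops to a single bond. New in the product are the boron-carbon bond at the benzylic carbon and a terminal double bond, with C8 now a methylene end. C9 now bears B5, the ring, C6 and one hydrogen, four different groups, and the product is drawn as one configuration at this new stereocentre. Geometries from B3LYP-D3(BJ)/def2-SVP; on them electronic energies in the gas phase, barriers from the reactant at its lowest located minimum. From B3LYP-D3(BJ)/def2-SVP to ωB97M-V/def2-TZVP this step's barrier goes from 43.6 kcal/mol to 42.0 kcal/mol: by -1.6 kcal/mol. Eight of ten of the 49 steps of its class computed alike show a move between -2.9 kcal/mol and -0.7 kcal/mol, with a median of -1.6 kcal/mol: this step lies inside that span. What to allow for on a next step of this class computed alike: 1.3 kcal/mol around the barrier at B3LYP-D3(BJ)/def2-SVP with the class's median added, as in eight of ten or more of these steps. For this step too the sum came within the allowance: 42.0 kcal/mol, 0.0 kcal/mol from its barrier at ωB97M-V/def2-TZVP; without the median added the miss is 1.6 kcal/mol; this step is itself among the 49 steps counted.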